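`C/[N:2]=[N+:4](\C)[N-:6]C1CC1.Cl[C:9]#[CH:1]>>C[N:2]1[N:4](C)[N:6](C2CC2)[CH:1]=[C:9]1Cl`

`C/[N:2]=[N+:4](\C)[N-:6]C1CC1.C[C:9]#[CH:1]>>C[N:2]1[N:4](C)[N:6](C2CC2)[CH:1]=[C:9]1C`

Taken from left to right as drawn, the one reaction is a 1,3-dipolar cycloaddition of an azimine to an alkyne and so is the other.

Same in both: the azimine on the left-hand side, three nitrogens in a row, with N2 drawn double-bonded to N4, a formal plus charge on N4, a formal minus charge on N6, and a cyclopropyl group on N6. Beside it on the left stands a terminal alkyne, with the triple bond between C9 and C1 and a hydrogen on C1. The right-hand side is one neutral molecule in each case: a five-membered ring of N2, N4, N6, C1 and C9. The formal charges are gone. Two bonds form, the same two in both reactions: N2-C9 and N6-C1. None breaks. N2-N4 drops to a single bond, and C9-C1 drops to a double bond, the one double bond of the ring. Now the one group that is changed. In the chloro member a chlorine stands on C9, in the methyl member a methyl group. On the left that group is on an alkyne carbon; on the right it is on the ring carbon bonded to N2 and C1. On both sides it sits directly on an atom whose bonds change.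

Either member's reaction energy is a difference between the separate, relaxed molecules of the two sides: right-hand side less left-hand side; the level B3LYP-D3(BJ)/def2-SVP and the gas phase are common to the four reaction energies; two reaction energies within 1.0 kcal/mol of each other are too close to call; otherwise the more negative one is named as the lower; structures are not part of the comparison: reactants and products are those of B3LYP-D3(BJ)/def2-SVP, and so are the harmonic frequencies; the conditions behind a free energy are an ideal gas at 1 atm for each molecule, and 298.15 K; both reactions join two molecules into one; the entropy lost with the free motion of two molecules enters only the free energy, with a plus sign.

In electronic energy, -61.2 kcal/mol is computed as the reaction energy of the chloro member, -66.6 kcal/mol as that of the methyl member; the difference comes to 5.4 kcal/mol, and the lower value belongs to the methyl member.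

For the reaction energy in free energy the calculation returns -45.5 kcal/mol for the chloro member and -49.3 kcal/mol for the methyl member; the two differ by 3.8 kcal/mol, with the methyl member the lower.

The difference, the methyl member's reaction energy less the chloro member's, is itself a reaction energy: that of a formal exchange, the methyl member's reaction run forwards and the chloro member's run backwards.

On going from electronic energy to free energy the reaction energy of the chloro member shifts by +15.7 kcal/mol, the one of the methyl member by +17.3 kcal/mol; the difference between the two changes by 1.6 kcal/mol, from -5.4 kcal/mol to -3.8 kcal/mol.

In this class, where 570 pairs of 377 reactions are counted, signs aside, the median is 17.1 kcal/mol for a reaction energy's shift and 0.7 kcal/mol for a difference's change, and 1.3 kcal/mol bounds the change in eight pairs out of ten; ranking is possible in electronic energy for 447 pairs: in free energy the ranking comes out the same in 418, opposite in 1, too close to call in 28; that count includes this pair.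

If the pair is a new one of this class, the difference in electronic energy serves as the estimate in free energy, to within 1.3 kcal/mol eight times out of ten; the ranking is kept in 418 of 447 ranked pairs; the 0.7 kcal/mol of a difference compares with 17.1 kcal/mol for a reaction energy on its own: at least double; the counts compare one setting with the other and give no verdict on the harmonic treatment.

In this pair the difference changes by 1.6 kcal/mol, outside the rule's 1.3 kcal/mol; and the methyl member keeps the lower reaction energy from electronic energy to free energy.

How often such an estimate holds was counted on some computed cases of the class; for further cases it may hold less often.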